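Note to self, on what "the barrier" means for this one. The step as drawn: `c1([c:3](c(c(c(F)c1)F)-n1nnc(-c2ccc(cc2)OC)c1)[O-:8])F.[CH3:7][Br:6]>>c1(nnn(-c2[c:3](c(F)cc(c2F)F)[O:8][CH3:7])c1)-c1ccc(cc1)OC.[Br-:6]`. O8 carries the negative charge and sits on C3 of a benzene ring with three fluorines. One ring carbon next to C3 bears a fluorine, and the other bears a nitrogen of a triazole, which in turn carries a methoxyphenyl group. C7 is a methyl carbon bearing Br6 and three hydrogens. O8-C7 forms and C7-Br6 breaks, and the product side has the negative charge on the bromide.

The step is an SN2 attack on an alkyl halide by an aryloxide.

Open questions: how high is the barrier of this step, how many different numbers can that one saddle point carry, and what does each number depend on?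

Conventions for these notes: the measure is gas-phase electronic energy, from the isolated molecules, where nothing else is named. The origin of the energies and coordinates is OrbMol v2 (a neural network potential).

The calculation gives this step a 7.7 kcal/mol barrier above the separated molecules, in electronic energy. The path was followed from one initial conformer.

Now the kind of energy. The treatment of low modes after Grimme gives each vibration an entropy between that of a harmonic oscillator and that of a free rotor, closer to the rotor the softer the vibration, while zero-point energy and enthalpy stay harmonic. On the scale of free energy (298 K, 1 atm, Grimme's treatment of low modes), the barrier from the separated molecules lies 11.9 kcal/mol higher than in electronic energy. The step then comes out at a 19.6 kcal/mol barrier above the separated molecules, in free energy.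

Next question: from where is the barrier counted, from the substrate and the bromomethane apart, or from the minimum that the two form with each other? The electronic barrier is 8.7 kcal/mol higher from the partners' complex than from the separate molecules. The same saddle point then stands at a 16.4 kcal/mol barrier above the complex of the two partners, in electronic energy. Beside it goes a 17.9 kcal/mol barrier above the partners' complex, in free energy. The potential stands in for ωB97M-V/def2-TZVPD.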